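The bonds to make in `Cl[C:5](=[CH2:2])[CH:4]=[O:3].C1C[CH:6]=[CH:9]O1>>Cl[C:5]1=[CH:4][O:3][C@H:9]2OCC[C@H:6]2[CH2:2]1` are C2-C6 and O3-C9. C2-C5, C4-O3 and C6-C9 each drop to a single bond, and C5-C4 rises to a double bond. The step drawn here, read from left to right, is a hetero-Diels-Alder reaction of a heterodiene with an alkene.

What do you have on the left? The heterodiene `[CH2:2]=[C:5](Cl)[CH:4]=[O:3]` is an open chain, C2, C5, C4, O3. C2 is a terminal methylene carbon, C5 carries the chlorine, and C4 is an aldehyde carbon with one hydrogen and O3 as its oxygen. Its partner, the alkene `[CH:6]1=[CH:9]OCC1`, is a five-membered ring with one oxygen in it. You find one hydrogen on each alkene carbon. C9 is bonded to the ring oxygen, and C6 to a ring methylene carbon.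

And on the right? The product `Cl[C:5]1=[CH:4][O:3][C@H:9]2OCC[C@H:6]2[CH2:2]1` is a single molecule with two rings. The six-membered ring runs through O3, C4, C5, C2, C6 and C9, and it shares C6-C9 with the five-membered ring of the alkene. Where does each oxygen end up? C9 now carries two, O3 and the oxygen of the five-membered ring, along with its hydrogen. The drawing gives C6 and C9 each a defined configuration.

Both levels are run on one set of geometries, from B3LYP-D3(BJ)/def2-SVP; a reaction energy is the difference between the separate, relaxed molecules of the two sides; electronic energies in the gas phase are used throughout. This step's reaction energy reads -36.3 kcal/mol at B3LYP-D3(BJ)/def2-SVP and -29.4 kcal/mol at B3LYP-D3(BJ)/def2-TZVP; the shift is +6.9 kcal/mol. Within the class, over 174 counted steps, the same change of level shifts the reaction energy by +7.1 kcal/mol in the median, by +6.6 kcal/mol to +7.9 kcal/mol in eight of ten; this step is among those counted and lies inside that span. On a further step of the class, add 7.1 kcal/mol to the value at B3LYP-D3(BJ)/def2-SVP, and the result estimates that step's reaction energy at B3LYP-D3(BJ)/def2-TZVP, with a margin of 0.8 kcal/mol, as far as that span reaches from the median; the margin is on the shift between the two levels alone, not on how accurate either level is. This step by the rule: -36.3 kcal/mol plus 7.1 kcal/mol comes to -29.2 kcal/mol; at B3LYP-D3(BJ)/def2-TZVP the calculation gives -29.4 kcal/mol; the difference, 0.2 kcal/mol, is inside the margin.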